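Bonds to track in `N#Cc1cccc(/[CH:7]=[CH:3]/[CH2:1][B:6](F)F)c1>>N#Cc1cccc([C@H:7]([CH:3]=[CH2:1])[B:6](F)F)c1`: B6-C7 is the new one, B6-C1 is the one lost. The step drawn here, read from left to right, is a 1,3-borotropic shift of an allylboron compound.

Left side first. The molecule is a benzene ring with two substituents meta to each other: a cyano group and a three-carbon chain. The ring carbon of that chain's attachment point is bonded to C7, which has one hydrogen. C7 is double-bonded to C3, which also has one hydrogen, and the double bond is drawn trans. C3 is single-bonded to C1, a methylene carbon. C1 holds B6, and B6 carries two fluorines, making three partners at boron.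

Right side. B6 passes from C1 to C7. C3-C7 drops to a single bond, and C1-C3 rises to a double bond. C1 is a methylene end, bonded to C3 and its two hydrogens, with no boron on it. C7 has four different partners: the ring, one hydrogen, B6 and C3. The product is drawn with one defined configuration at C7. The product is a vinyl-substituted benzylboron difluoride carrying the cyano group on its ring.

By reaction energy is meant the difference between the reactant and the product, each at its lowest located minimum; the comparison is of electronic energies in the gas phase; the geometries come from B3LYP-D3(BJ)/def2-SVP and stay the same at both levels. The reaction energy of this step is 8.4 kcal/mol at B3LYP/def2-SVP, 6.8 kcal/mol at B3LYP-D3(BJ)/def2-SVP: a shift of -1.6 kcal/mol. Over 211 counted steps of this class, the median shift is -1.9 kcal/mol and eight of ten fall between -2.9 kcal/mol and -0.8 kcal/mol; this step, one of those counted, lies inside that span. On a further step of the class, take 1.9 kcal/mol off the value at B3LYP/def2-SVP, and the result estimates that step's reaction energy at B3LYP-D3(BJ)/def2-SVP, allowing 1.1 kcal/mol, as far as that span reaches from the median; that margin is on the change of level alone. On this step: 8.4 kcal/mol less 1.9 kcal/mol gives 6.5 kcal/mol; the calculation at B3LYP-D3(BJ)/def2-SVP has 6.8 kcal/mol; the two values lie 0.3 kcal/mol apart, inside the margin.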